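`C[C@H:9]1[CH:4]=[C:8](c2cccc(F)c2)[CH2:1][C:3]1=[O:5]`

Start with the ketone and what stands around it. The drawn ring has five atoms: C9, C4, C8, C1 and C3. The carbonyl carbon C3 lies between two neighbours: C9 carries a methyl group and a hydrogen, while C1 is a plain methylene. The ring double bond runs from C4 to C8, and C8 also carries the fluorophenyl group. The step as drawn is `C[C@H:9]1[CH:4]=[C:8](c2cccc(F)c2)[CH2:1][C:3]1=[O:5]>>C/[CH:9]=[CH:4]/[C:8](c1cccc(F)c1)=[CH2:1].[C-:3]#[O+:5]`. As drawn, from left to right, this step is a cheletropic loss of carbon monoxide from a cyclic ketone to a diene.

Reading the two sides against each other, C9-C3 and C1-C3 break, and C3 leaves with O5 as carbon monoxide. C9-C4 and C8-C1 each rise to a double bond, C3-O5 rises to a triple bond, and C4-C8 drops to a single bond. The methyl group ends up on a terminal carbon of the diene, and the fluorophenyl group on an inner one.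

The saddle point and the minima on both sides were optimised at B3LYP-D3(BJ)/def2-SVP, and every other level here is a single point on those geometries. How high is the saddle point, and how far does that number differ from level to level? Unless something else is named, an energy here is an electronic energy at B3LYP-D3(BJ)/def2-SVP in the gas phase, and a barrier is counted from the reactant at its lowest located minimum. The optimised structures come out with a barrier of 52.9 kcal/mol in electronic energy above the reactant at its lowest located minimum at B3LYP-D3(BJ)/def2-SVP in the gas phase. Scoring them anew brings a barrier of 51.6 kcal/mol in electronic energy above the reactant at its lowest located minimum at B3LYP/6-31G(d)//B3LYP-D3(BJ)/def2-SVP in the gas phase. Next comes a barrier of 54.3 kcal/mol in electronic energy above the reactant at its lowest located minimum at M06-2X/6-31G(d)//B3LYP-D3(BJ)/def2-SVP in the gas phase. The remaining single point yields a barrier of 55.7 kcal/mol in electronic energy above the reactant at its lowest located minimum at PBE0-D3(BJ)/def2-TZVP//B3LYP-D3(BJ)/def2-SVP in the gas phase.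

How do the two sides of the step stand against each other? The starting calculation has a 30.3 kcal/mol reaction energy in electronic energy between the separate, relaxed molecules of the two sides at B3LYP-D3(BJ)/def2-SVP in the gas phase. The next entry is a 26.1 kcal/mol reaction energy in electronic energy between the separate, relaxed molecules of the two sides at B3LYP/6-31G(d)//B3LYP-D3(BJ)/def2-SVP in the gas phase. Then there is a 28.6 kcal/mol reaction energy in electronic energy between the separate, relaxed molecules of the two sides at M06-2X/6-31G(d)//B3LYP-D3(BJ)/def2-SVP in the gas phase. The series closes with a 34.6 kcal/mol reaction energy in electronic energy between the separate, relaxed molecules of the two sides at PBE0-D3(BJ)/def2-TZVP//B3LYP-D3(BJ)/def2-SVP in the gas phase.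

Now back to the barrier, taking each single point in the same sequence and asking how far it stands from the geometry's own level. Set against B3LYP-D3(BJ)/def2-SVP, B3LYP/6-31G(d)//B3LYP-D3(BJ)/def2-SVP lowers the barrier, counted from the reactant at its lowest located minimum, by 1.3 kcal/mol, both in electronic energy in the gas phase. In the next case, set against B3LYP-D3(BJ)/def2-SVP, M06-2X/6-31G(d)//B3LYP-D3(BJ)/def2-SVP raises the barrier, counted from the reactant at its lowest located minimum, by 1.4 kcal/mol, both in electronic energy in the gas phase. Finally, set against B3LYP-D3(BJ)/def2-SVP, PBE0-D3(BJ)/def2-TZVP//B3LYP-D3(BJ)/def2-SVP raises the barrier, counted from the reactant at its lowest located minimum, by 2.8 kcal/mol, both in electronic energy in the gas phase. Outside that comparison, ωB97M-V/def2-TZVP, which benchmarks usually find more accurate, gives this step a reaction energy of +24.8 kcal/mol on the same geometries.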